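`FC(F)(F)O/[CH:9]=[CH:1]/[CH:6]=[CH:2]/CCCC[CH:3]=[CH2:4]`

I start with the drawing. C9 carries a trifluoromethoxy group. C9 is double-bonded to C1, C1 is joined to C6, and C6 is double-bonded to C2. That makes a diene with the trifluoromethoxy group on one end. C2, the other end, carries a chain of four methylene groups. That chain ends at C3, and C3 is double-bonded to C4, a methylene end.

Here is the step: `FC(F)(F)O/[CH:9]=[CH:1]/[CH:6]=[CH:2]/CCCC[CH:3]=[CH2:4]>>FC(F)(F)O[C@H:9]1[CH2:4][C@@H:3]2CCCC[C@H:2]2[CH:6]=[CH:1]1`.

As drawn, from left to right, this step is an intramolecular Diels-Alder reaction.

I read the changes off the two sides. Two bonds form, C2-C3 and C9-C4. C1-C9, C2-C6 and C3-C4 each drop to a single bond. C6-C1 rises to a double bond. The product has two fused six-membered rings. At the saddle point the ring fusion is trans.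

Now the geometry. The saddle point and the minima on both sides were optimised at B3LYP-D3(BJ)/def2-SVP. Every other level here is a single point on those geometries. Two questions are open. How high is the barrier at the level of the geometry? How far does that number differ from level to level?

Barriers are counted from the minimum at the reactant end of the path; unless something else is named they are given in electronic energy, in the gas phase, at B3LYP-D3(BJ)/def2-SVP.

I take the geometry's own level to begin with. The calculation gives a 15.3 kcal/mol barrier in electronic energy above the minimum at the reactant end of the path at B3LYP-D3(BJ)/def2-SVP in the gas phase. For the whole step I note a reaction energy in electronic energy between the minima at the two ends of the path at B3LYP-D3(BJ)/def2-SVP in the gas phase that comes to -46.4 kcal/mol.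

I keep the same functional and change the basis set. This single point yields a 15.9 kcal/mol barrier in electronic energy above the minimum at the reactant end of the path at B3LYP-D3(BJ)/6-31G(d)//B3LYP-D3(BJ)/def2-SVP in the gas phase. Beside it stands a reaction energy in electronic energy between the minima at the two ends of the path at B3LYP-D3(BJ)/6-31G(d)//B3LYP-D3(BJ)/def2-SVP in the gas phase that comes to -46.0 kcal/mol. Going from B3LYP-D3(BJ)/def2-SVP to B3LYP-D3(BJ)/6-31G(d)//B3LYP-D3(BJ)/def2-SVP, in electronic energy in the gas phase, moves the barrier, counted from the minimum at the reactant end of the path, by 0.7 kcal/mol, which counts as about the same.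

I stay with that functional and take one more basis set. Here the calculation arrives at an 18.0 kcal/mol barrier in electronic energy above the minimum at the reactant end of the path at B3LYP-D3(BJ)/def2-TZVP//B3LYP-D3(BJ)/def2-SVP in the gas phase. The step as a whole comes with a reaction energy in electronic energy between the minima at the two ends of the path at B3LYP-D3(BJ)/def2-TZVP//B3LYP-D3(BJ)/def2-SVP in the gas phase that comes to -40.1 kcal/mol. Going from B3LYP-D3(BJ)/def2-SVP to B3LYP-D3(BJ)/def2-TZVP//B3LYP-D3(BJ)/def2-SVP, in electronic energy in the gas phase, raises the barrier, counted from the minimum at the reactant end of the path, by 2.8 kcal/mol.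

Now I turn to another functional, with a basis set of its own. That single point puts the step at a 19.2 kcal/mol barrier in electronic energy above the minimum at the reactant end of the path at M06-2X/6-311+G(d,p)//B3LYP-D3(BJ)/def2-SVP in the gas phase. Its counterpart for the whole step is a reaction energy in electronic energy between the minima at the two ends of the path at M06-2X/6-311+G(d,p)//B3LYP-D3(BJ)/def2-SVP in the gas phase that comes to -48.3 kcal/mol. Going from B3LYP-D3(BJ)/def2-SVP to M06-2X/6-311+G(d,p)//B3LYP-D3(BJ)/def2-SVP, in electronic energy in the gas phase, raises the barrier, counted from the minimum at the reactant end of the path, by 3.9 kcal/mol.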